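`C[Se@@:7](=[O:5])[CH2:1]/[CH:2]=[CH:6]/c1ccccc1F`

The selenium atom Se7 of the reactant carries a methyl group and the oxygen O5, drawn doubly bonded, and it is a stereocentre as drawn. Its third bond runs to the methylene carbon C1, which is joined to the alkene carbon C2. The double bond C2-C6 is drawn trans; C2 bears one hydrogen, and C6 bears one hydrogen and an aryl ring with fluorine ortho to the point of attachment. The reaction as drawn is `C[Se@@:7](=[O:5])[CH2:1]/[CH:2]=[CH:6]/c1ccccc1F>>C[Se:7][O:5][C@@H:6](c1ccccc1F)[CH:2]=[CH2:1]`. The step drawn here, read from left to right, is a [2,3]-sigmatropic rearrangement of an allylic sulfoxide or selenoxide (the Mislow-Evans type).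

One bond forms and one breaks. C6-O5 is the new bond, and it joins the oxygen to the alkene carbon that bears the aryl ring. C1-Se7 is lost, and this detaches the methylene carbon from selenium. Three further bonds between the reacting atoms change their order as drawn: C2-C1 rises to a double bond, C6-C2 drops to a single bond, and Se7-O5 drops to a single bond. At the saddle point the reacting atoms Se7, O5, C6, C2 and C1 form a ring of five atoms. In the product, C1 and C2 make up a terminal alkene with C1 as its methylene end. C6 bears O5, hydrogen, the aryl ring and C2, and it is now the stereocentre as drawn. Se7 keeps the methyl group and O5 as its two single bonds.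

Barriers from the reactant at its lowest located minimum, in electronic energy, in the gas phase, on geometries optimised at B3LYP-D3(BJ)/def2-SVP. Between B3LYP-D3(BJ)/def2-SVP and ωB97M-V/def2-TZVP this step's barrier moves by +8.3 kcal/mol: from 8.0 kcal/mol to 16.3 kcal/mol. Over 99 steps of the class, computed alike, that change has a median of +12.1 kcal/mol; its middle eight tenths run from +7.3 kcal/mol to +13.6 kcal/mol: this step lies inside that span. Add the class's median to a barrier at B3LYP-D3(BJ)/def2-SVP: in eight of ten or more of these steps the sum lay within 4.8 kcal/mol of the barrier at ωB97M-V/def2-TZVP; on a next step of the class allow for as much. For this step the sum is 20.1 kcal/mol and the barrier at ωB97M-V/def2-TZVP 16.3 kcal/mol: 3.8 kcal/mol apart, within the allowance; with nothing added the two barriers lie 8.3 kcal/mol apart; this step is one of the 99 steps counted.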